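Student: In this step a carbon changes its nitrogen along a chain of nitrogens, so how far is the barrier corrected, and what margin do I keep on a further step of its class?

Tutor: Begin with the drawing, `[H]/[N:1]=[N:3]/[NH:9][C:5](=C)C>>[H]/[N:1]=[N+:3](\[C:5](=C)C)[NH-:9]`, and with what sits at its reacting atoms. What changes in this step is this: a carbon-nitrogen bond forms and a carbon-nitrogen bond breaks; the class of this step holds steps that start from one molecule, taken from two public data sets and computed anew, that share one pattern of such changes with it. Of a structure only the changing bonds, and which of them have an atom in common, decide on membership; 9 non-hydrogen atoms is the largest member's size.

The reactant is an open chain of three nitrogens, N1, N3 and N9, with no ring anywhere in it. N1 bears a hydrogen and is double-bonded to N3. N3 has only its two nitrogen neighbours. N9 bears a hydrogen and is bonded to C5. C5 is an alkene carbon: it carries a methyl group and a double bond to a methylene end, and these are the only carbon groups in the molecule. The reacting atoms C5, N3 and N9 therefore lie close together, with N3 and N9 bonded to each other and C5 on N9. In the step, N9-C5 breaks and C5-N3 forms. The two bonds have C5 in common, so the alkene carbon ends up one atom along the chain, inside the same molecule. The new bond in the product joins C5 to N3. N3 now bears C5, N1 and N9 and carries a formal positive charge, while N9 bears its hydrogen and carries a formal negative charge. Both barriers count from the minimum at the reactant end of the path, at B3LYP-D3(BJ)/def2-SVP, with geometries and harmonic frequencies of that level, as an ideal gas at 298.15 K and 1 atm; in this class one molecule passes through the saddle point. To the electronic barrier are added the changes in zero-point energy and thermal enthalpy and the entropy term, which is minus the temperature times the change in entropy. This step's barrier goes from 72.5 kcal/mol in electronic energy to 70.0 kcal/mol in free energy: by -2.5 kcal/mol. 49 of this class's steps give a median correction of -1.8 kcal/mol; their middle four fifths span -3.2 kcal/mol to -1.0 kcal/mol; the step told here lies inside that range. With 1.8 kcal/mol taken off, the electronic barrier met the barrier in free energy within 1.4 kcal/mol in at least four of five counted steps; the same serves for a further step of the class. On this step the rule predicts 70.7 kcal/mol, the calculation finds 70.0 kcal/mol, 0.7 kcal/mol away, inside the margin.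

How often such an estimate holds was counted on some computed cases of the class; for further cases it may hold less often.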